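`[N-:9]=[N+:7]=[O:1].CC(=O)[C:3]1=[CH:6]CCCC1>>CC(=O)[C@:3]12CCCC[C@H:6]1[N:9]=[N:7][O:1]2`

`[N-:9]=[N+:7]=[O:1].CO[C:3]1=[CH:6]CCCC1>>CO[C@:3]12CCCC[C@H:6]1[N:9]=[N:7][O:1]2`

As drawn, from left to right, either reaction is a 1,3-dipolar cycloaddition of nitrous oxide to an alkene.

Both reactions share one partner, nitrous oxide, a chain of three atoms with O1 at one end, N9 at the other and N7 in the centre. They also share the carbon skeleton of the alkene: a ring of six carbons in which a double bond joins C3 to C6, C6 carries one hydrogen, and the four remaining ring positions are methylene groups. In each reaction two bonds form, O1-C3 and N9-C6, and the drawing shows no bond breaking outright. The C3-C6 double bond drops to a single bond, and so does the O1-N7 bond.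

The one group that is changed stands on C3, an atom of the new O1-C3 bond. In the acetyl member it is an acetyl group, attached through its carbonyl carbon; in the methoxy member it is a methoxy group, attached through its oxygen. Each product is a bicycle in which a new five-membered ring, made up of O1, N7, N9, C6 and C3, is fused to the carbocycle along C3-C6. That ring holds a double bond between N7 and N9. In the product, C3 carries O1 and the changed group, and C6 carries N9 and its hydrogen.

No structure is optimised anew in the solvent model: the geometries are the gas-phase ones; which barrier is the lower is said only for gaps over 1.0 kcal/mol; a barrier means, for both members, the height above the separated molecules; all barriers here are electronic energies from one level, B3LYP-D3(BJ)/def2-SVP.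

In the gas phase the calculation gives 25.2 kcal/mol for the acetyl member and 22.9 kcal/mol for the methoxy member: the two lie 2.3 kcal/mol apart, and the methoxy member has the lower barrier.

In a conductor-like polarizable continuum model of acetonitrile, the acetyl member has a barrier of 26.0 kcal/mol and the methoxy member one of 22.2 kcal/mol: the methoxy member has the lower barrier, by 3.8 kcal/mol.

With the change of medium the acetyl member's barrier moves by +0.8 kcal/mol and the methoxy member's by -0.7 kcal/mol; taken as the methoxy member's barrier less the acetyl member's, the gap is -2.3 kcal/mol in the gas phase and -3.8 kcal/mol in the conductor-like model of acetonitrile, a move of 1.5 kcal/mol.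

Among 107 counted pairs that 124 reactions of the class form, a gap moves by 0.5 kcal/mol in the median where a barrier moves by 0.4 kcal/mol (sizes alone), and by 1.0 kcal/mol or less in eight pairs of ten; 56 of the pairs have a gap that is called in the gas phase: in the conductor-like model of acetonitrile the order is kept in 54 of these, turned round in none and too close to call in 2; this pair is one of those counted.

For a further pair of this class, the gap in the conductor-like model of acetonitrile is estimated as the gap in the gas phase, plus or minus 1.0 kcal/mol in eight cases of ten; the barriers themselves move no further in this class: 0.4 kcal/mol in the median against 0.5 kcal/mol; how true the continuum model is lies outside these numbers.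

This pair's own move of the gap, 1.5 kcal/mol, lies beyond the 1.0 kcal/mol that covers eight cases of ten; the pair's order holds: the methoxy member has the lower barrier in the gas phase and in the conductor-like model of acetonitrile.

How often such an estimate holds was counted on some computed cases of the class; for further cases it may hold less often.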